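`COC(=O)[C:5]#[N+:3][S-:6].C/[CH:1]=[N:7]/C`

Reading the two partners as drawn, I look first at what hangs on the atoms that have to react. On the nitrile sulfide, the ester group sits directly on C5, the carbon at one end of the triple bond to N3. N3 carries the formal positive charge. S6, bonded to N3, carries the formal negative charge and has no other substituent. On the imine, C1 carries one methyl group and one hydrogen, and N7 carries the other methyl group.

Written out, the reaction is `COC(=O)[C:5]#[N+:3][S-:6].C/[CH:1]=[N:7]/C>>COC(=O)[C:5]1=[N:3][S:6][N:7](C)[C@@H:1]1C`. The step drawn here, read from left to right, is a 1,3-dipolar cycloaddition of a nitrile sulfide to an imine. This way round is one of two ways in which these two partners could add; calculation alone does not settle which way such partners take in an experiment.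

Two bonds form: C5-C1 joins the carbon bearing the ester group to the imine carbon, and S6-N7 joins sulfur to the imine nitrogen. In the drawing C5-N3 goes from triple to double, and C1-N7 drops to a single bond. The drawn product is a five-membered ring. It keeps the ester group on C5 and the methyl groups on N7 and C1. None of the bonds of the ester group forms or breaks as drawn. Nothing leaves: every atom of both partners ends up in the one product, and no by-product is drawn.

For a chemist deciding whether to try this, the open matters are the height of the climb and the place of its top on the path. Two conventions first. The level is B3LYP-D3(BJ)/def2-SVP in the gas phase, the energies are given in electronic energy and a barrier is counted from the complex of the two partners, unless something else is named. Bond orders are Wiberg bond orders in the IAO basis.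

Where on the path does the top of the climb stand? 38% of the stretch of the path in which the bonds change lies before the transition state. How high is that top? The climb comes out as a 14.3 kcal/mol barrier in electronic energy above the complex of the two partners at B3LYP-D3(BJ)/def2-SVP in the gas phase. Beside it stands a 16.9 kcal/mol barrier in electronic energy above the complex of the two partners at ωB97M-V/def2-TZVP//B3LYP-D3(BJ)/def2-SVP in the gas phase. Does that make an early or a late transition state? Early or late is judged here by the bond orders: on average the two forming bonds have come 33% of their way at the transition state (early under 40%, late over 60%), which makes it early; the place on the way, in per cent of the stretch, is a second measure. The path runs in one stage.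

S6 and N7 are the atoms to watch at the sulfur end, C5 and C1 at the carbon end. Next come the two new bonds, C5-C1 and S6-N7: once 51% of the stretch of the path in which the bonds change lies behind, the electronic energy at B3LYP-D3(BJ)/def2-SVP in the gas phase has come to 11.3 kcal/mol above the complex of the two partners; C5-C1 measures 1.91 Å (bond order 0.60), S6-N7 measures 2.51 Å (0.45). Then C5-C1 and S6-N7 again: once 98% of that stretch lies behind, the energy has come to -18.6 kcal/mol; C5-C1 measures 1.55 Å (bond order 0.95), S6-N7 measures 2.00 Å (0.84).

The path goes on beyond the point at 98% of that stretch: the energy there is still 7.8 kcal/mol above the minimum at the product end of the path. For the whole step the calculation gives a reaction energy of -26.4 kcal/mol in electronic energy between the minima at the two ends of the path at B3LYP-D3(BJ)/def2-SVP in the gas phase. With the geometries unchanged, a better level, ωB97M-V/def2-TZVP, gives this step a reaction energy of -39.5 kcal/mol.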